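Which of the two silicon-carbon bonds has come further at the transition state, the one being lost or the one being made? Start from the drawing: `COc1ccc([SiH2:2][CH2:4]/[CH:7]=[CH:9]/C)cc1>>COc1ccc([SiH2:2][C@H:9](C)[CH:7]=[CH2:4])cc1`. As drawn, from left to right, this step is a 1,3-silyl shift of an allylsilane.

Si2 carries two hydrogens and a benzene ring with a methoxy group para to it, all of them unchanged as drawn. Its fourth bond goes to the methylene C4. C4 is joined to C7, C7 is double-bonded to C9, and C9 bears the methyl group. In the product Si2 sits on C9, now a stereocentre carrying that methyl group, and C4 is a terminal methylene end. So Si2-C9 forms and Si2-C4 breaks, while C4-C7 rises to a double bond and C7-C9 drops to a single bond. Open questions: does silicon cross in a single passage, or does the path stop at an intermediate? How far has each bond moved at the saddle point, and how high does that point lie?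

The saddle point has a single imaginary frequency of 373i cm-1, and the path runs in one stage. For the geometry, the reactant has an Si2-C4 distance of 1.90 Å at the reactant end of the path, and the product has an Si2-C9 distance of 1.91 Å at the product end of the path. Between them, the optimised saddle point has lengths of 2.31 Å for Si2-C9 and 2.34 Å for Si2-C4 at the transition state.

Distances alone leave the progress of each bond open, so on to bond orders. By bond order is meant the Wiberg bond order in the IAO basis, by charge the IAO charge, at B3LYP-D3(BJ)/def2-SVP. For the silicon bonds, the calculation has a bond order of 0.28 for Si2-C9 at the transition state and a bond order of 0.26 for Si2-C4. The carbon chain between them carries a bond order of 1.28 for C4-C7 and a bond order of 1.30 for C7-C9. Si2-C9 stands at 30% of its change in bond order, and Si2-C4 stands at 73% of its change in bond order. That settles the opening question: at the transition state, Si2-C9 is less advanced than Si2-C4. Placing the whole structure along the path, the two forming and breaking bonds have made 51% of their change in bond order on average at the transition state, and this is a central transition state.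

Does the motion at the saddle point divide evenly between the two silicon bonds? Si2-C9 makes up 42% of the stretching of the two forming and breaking bonds in the imaginary mode, and Si2-C4 makes up 58% of the stretching of the two forming and breaking bonds in the imaginary mode.

What happens to the charge on the migrating atom? The calculation has Si2 with a charge of 0.78 e at the reactant end of the path and Si2 with a charge of 0.86 e at the transition state. The carbon taking up silicon shows C9 with a charge of -0.14 e at the reactant end of the path and C9 with a charge of -0.26 e at the transition state.

Now the height. Unless something else is named, an energy here is a free energy (harmonic, 1 M) at ωB97M-V/def2-TZVP on geometries from B3LYP-D3(BJ)/def2-SVP in the gas phase, and a barrier is counted from the minimum at the reactant end of the path. The calculation gives a 45.9 kcal/mol barrier in free energy (harmonic, 1 M) above the minimum at the reactant end of the path at ωB97M-V/def2-TZVP//B3LYP-D3(BJ)/def2-SVP in the gas phase. Where does the step end? It closes with a reaction energy of 3.1 kcal/mol in free energy (harmonic, 1 M) between the minima at the two ends of the path at ωB97M-V/def2-TZVP//B3LYP-D3(BJ)/def2-SVP in the gas phase.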